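The bonds that have to be made and broken can be read straight off the labelled atoms of the drawn reaction: `CC[C:5]#[N+:2][CH2-:4].NC(=O)[CH:8]=[CH2:6]>>CC[C:5]1=[N:2][CH2:4][CH2:6][C@@H:8]1C(N)=O`.

The step drawn here, read from left to right, is a 1,3-dipolar cycloaddition of a nitrile ylide to an alkene.

Start with what goes into the flask: two separate molecules. The nitrile ylide `CC[C:5]#[N+:2][CH2-:4]` has a triple bond between C5 and N2. N2 carries a formal positive charge, and the methylene carbon C4 carries a formal negative charge. An ethyl group sits on C5. The partner is the alkene `NC(=O)[CH:8]=[CH2:6]`, with its double bond between C8 and C6. C6 is a plain methylene end, while C8 carries a primary amide group and one hydrogen.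

What comes out is one neutral molecule, `CC[C:5]1=[N:2][CH2:4][CH2:6][C@@H:8]1C(N)=O`, built around a five-membered ring. Two new bonds have to be made to get there. C5-C8 forms, tying the ethyl-bearing carbon of the ylide to the amide-bearing carbon of the alkene. C4-C6 forms, tying the two methylene ends to each other. C8-C6 drops to a single bond. The carbon-nitrogen triple bond of the ylide appears as a ring double bond in the product, and both formal charges are gone from the drawing. No pair of atoms loses its bond outright. C8 is a stereocentre in the product, drawn as one configuration.

Throughout this class two molecules become one; energies, geometries and harmonic frequencies alike come from B3LYP-D3(BJ)/def2-SVP, gas phase; both reaction energies are taken between the separate, relaxed molecules of the two sides, the reactant side's energy being taken off the product side's.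

In electronic energy the reaction energy is -72.3 kcal/mol, with zero-point energy -66.4 kcal/mol: this step's correction comes to +5.9 kcal/mol.

Every vibration keeps some energy even at absolute zero, its zero-point energy; two molecules end as one, so free motion has turned into further vibrations, and the product side holds more zero-point energy.

Whatever the class, over 22,029 computed steps in which two molecules become one, the largest with 28 non-hydrogen atoms, the correction has a median of +4.5 kcal/mol, and four in five lie between +3.4 kcal/mol and +5.6 kcal/mol; a step of an unknown class can go by this: add 4.5 kcal/mol to its electronic reaction energy, give or take 1.1 kcal/mol. That margin comes from the classes counted, most of them cycloadditions, and holds less often outside them.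

Among 262 counted steps of this class the median correction is +6.1 kcal/mol; +5.6 kcal/mol to +6.6 kcal/mol holds four in five; this step's own correction lies inside that range.

Knowing the class sharpens the estimate: add 6.1 kcal/mol to the electronic reaction energy of a further step to reach the one with zero-point energy, margin 0.5 kcal/mol, that range's farthest reach from its median; neither margin says how accurate a reaction energy is at this level: each measures the spread of the correction.

On this step, by the count of molecules alone, -72.3 kcal/mol plus 4.5 kcal/mol gives -67.8 kcal/mol, 1.4 kcal/mol from the computed -66.4 kcal/mol: outside the count's margin of 1.1 kcal/mol.

The class's rule yields -72.3 kcal/mol plus 6.1 kcal/mol, that is -66.2 kcal/mol, and leaves 0.2 kcal/mol to the computed -66.4 kcal/mol: inside the class's margin of 0.5 kcal/mol; here the class's rule comes nearer.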